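What happens to the addition of a nitrile oxide across a cyclic enone when the group on one alkene carbon is exchanged, methyl for chloro? The nitrile oxide `FC(F)(F)[C:2]#[N+:6][O-:7]` carries a trifluoromethyl group on C2 and meets either `C[C:8]1=[CH:5]CCCC1=O` or `O=C1CCC[CH:5]=[C:8]1Cl`. Both partners are six-membered rings with a ketone carbonyl next to C8, and C8 bears the varied group. C5, the other alkene carbon, bears a hydrogen. Two bonds form, C2-C8 and O7-C5, while C8-C5 drops to a single bond and C2-N6 drops from a triple to a double bond. Atoms N6 and O7 stay bonded and enter a new five-membered ring, giving `C[C@:8]12C(=O)CCC[C@H:5]1[O:7][N:6]=[C:2]2C(F)(F)F` and `O=C1CCC[C@H:5]2[O:7][N:6]=[C:2](C(F)(F)F)[C@@:8]12Cl`. The exchanged group therefore sits directly on an atom that gains a bond, while O7-C5 closes on its neighbour. Three questions are open. Does the barrier move with the exchange? Does the progress of C2-C8 or of O7-C5 differ between the two transition states? Does the step end at the same energy?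

For the energies, barriers are counted from the separated molecules; unless something else is named they are given in electronic energy, in the gas phase, at ωB97M-V/def2-TZVP//B3LYP-D3(BJ)/def2-SVP. The methyl member has a barrier of 11.3 kcal/mol in electronic energy above the separated molecules at ωB97M-V/def2-TZVP//B3LYP-D3(BJ)/def2-SVP in the gas phase for the methyl member. The chloro member comes to a barrier of 12.3 kcal/mol in electronic energy above the separated molecules at ωB97M-V/def2-TZVP//B3LYP-D3(BJ)/def2-SVP in the gas phase for the chloro member. Set side by side, the barrier in electronic energy above the separated molecules at ωB97M-V/def2-TZVP//B3LYP-D3(BJ)/def2-SVP in the gas phase of the chloro member lies 1.1 kcal/mol above that of the methyl member.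

Next come the transition states, each with its ring of five reacting atoms. How far has C2-C8, the bond at the changed carbon, come in each member, and how far O7-C5 at its neighbour? For the progress of each bond, bond orders are Wiberg bond orders in the IAO basis, at B3LYP-D3(BJ)/def2-SVP. In the calculation, the two members are about the same in the mean share of their change in bond order that the two forming bonds have made, the share of its change in bond order that C2-C8 has made, the share of its change in bond order that O7-C5 has made and the synchronicity, all at the transition state. As for the position on the path, the transition state is early in both members. For the end of the step, the reaction energy in electronic energy between the separate, relaxed molecules of the two sides at ωB97M-V/def2-TZVP//B3LYP-D3(BJ)/def2-SVP in the gas phase for the chloro member, -48.8 kcal/mol, is higher than that for the methyl member, -51.2 kcal/mol. Last comes the pair of barriers from the geometry calculation itself: the barrier in electronic energy above the separated molecules at B3LYP-D3(BJ)/def2-SVP in the gas phase for the chloro member, 7.7 kcal/mol, is higher than that for the methyl member, 6.1 kcal/mol.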